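Groups at the reacting atoms, as drawn in `C/[N+:8]([O-:5])=[CH:6]/C1CC1.N#CC[CH:7]=[CH2:9]>>C[N:8]1[O:5][C@@H:7](CC#N)[CH2:9][C@H:6]1C1CC1`: a methyl group sits on N8, C6 carries one hydrogen and a cyclopropyl group, C7 carries one hydrogen and a cyanomethyl group, and C9 is a bare methylene end. The step drawn here, read from left to right, is a 1,3-dipolar cycloaddition of a nitrone to an alkene.

The nitrone `C/[N+:8]([O-:5])=[CH:6]/C1CC1` is drawn with a formal plus charge on N8 and a formal minus charge on O5. N8 holds three atoms, namely the methyl carbon, O5 and C6, and its double bond runs to C6. The alkene `N#CC[CH:7]=[CH2:9]` has its double bond between C7 and C9 at the end of the chain, and one methylene separates C7 from the cyano group. None of the bonds of the cyclopropyl group or the cyano group is among those that change.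

Two bonds form in this step. C6-C9 forms, joining the carbon of the nitrone to the methylene end of the alkene. O5-C7 forms as well, joining the oxygen to the alkene carbon that carries the cyanomethyl group. C6-N8 drops to a single bond, and C9-C7 drops to a single bond. The transition state of this step is exo.

The product `C[N:8]1[O:5][C@@H:7](CC#N)[CH2:9][C@H:6]1C1CC1` has one new five-membered ring, made of one nitrogen, one oxygen and three carbons, and it carries no formal charges. C6 now bears the cyclopropyl group, one hydrogen and C9, C7 bears the cyanomethyl group, one hydrogen and O5, and N8 keeps its methyl group. C6 and C7 are drawn as stereocentres with a defined configuration.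

Electronic energies in the gas phase, barriers from the separated molecules; both levels on geometries from B3LYP-D3(BJ)/def2-SVP. -9.8 kcal/mol: by so much this step's barrier moves from B3LYP/def2-SVP, 14.4 kcal/mol, to B3LYP-D3(BJ)/def2-SVP, 4.6 kcal/mol. Its class, 299 steps computed alike, has a median of -8.6 kcal/mol for that change, with eight of ten from -10.1 kcal/mol to -7.3 kcal/mol: this step lies inside that span. In eight of ten or more of these steps the class's median, added to the barrier at B3LYP/def2-SVP, gave the barrier at B3LYP-D3(BJ)/def2-SVP to within 1.5 kcal/mol: on a next step of the class computed alike allow for that much. On this step itself 14.4 kcal/mol with the median added gives 5.8 kcal/mol, 1.2 kcal/mol from the 4.6 kcal/mol at B3LYP-D3(BJ)/def2-SVP: within that allowance.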